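`C[C:3](=O)[OH:9].C[C:7](N)=[CH2:2]`

Question: what does replacing the methyl group on C7 by an amino group do to the barrier of this four-centre addition, and what do the two transition states show?

Read the structures as drawn. In both members the acid is `C[C:3](=O)[OH:9]`, with a methyl group, a carbonyl oxygen and the hydroxyl oxygen O9 on C3. The alkene of the methyl member is `[CH2:2]=[C:7](C)N`, and that of the amino member is `[CH2:2]=[C:7](N)N`. In both members C2 is a methylene carbon. C7 bears one amino group in both, and its remaining group is the one that varies. The varied group therefore sits directly on an atom that gains a bond. Between reactants and product, C3-C7 forms, O9-C2 forms, C3-O9 breaks, and C7-C2 drops to a single bond. The four reacting atoms make up a ring of four at the transition state, and the product is one molecule, `CC(=O)[C@@](C)(N)CO` or `CC(=O)C(N)(N)CO`.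

The forecaster reasoned that an amino group on C7 pushes electron density onto C2 and leaves C7 the poorer carbon. It reasoned that both forming bonds would then join atoms of like polarity. A second amino group was expected to sharpen this mismatch, while the methyl group was thought to be nearly neutral electronically. The forecaster argued further that conjugation of the nitrogen lone pairs with the alkene would be given up as C7 becomes tetrahedral, and that the amino member would pay for two such conjugations. The two groups were expected to need comparable room around C7. From the structures one would thus expect the methyl member to have the lower barrier, by a moderate margin.

On the convention of the energies: what follows is electronic energy at B3LYP-D3/TZVP in the gas phase wherever nothing else is named, with each barrier counted from the separate reactants, each as the data set optimised it on its own. The energies are the RGD1 data set's own, at B3LYP-D3/TZVP; the set assigned each saddle point to its reaction with a trained classifier and reports no path followed from any of them at a DFT level; bond orders and charges are ours, at B3LYP-D3(BJ)/def2-SVP on the data set's geometries. The calculation gives the effect of the change directly: the barrier in electronic energy at B3LYP-D3/TZVP in the gas phase (above the separate reactants, each as the data set optimised it on its own) of the amino member lies 4.7 kcal/mol above that of the methyl member. On which member has which barrier: the blind forecast that the methyl member would have the lower barrier holds: the barrier in electronic energy at B3LYP-D3/TZVP in the gas phase (above the separate reactants, each as the data set optimised it on its own) for the amino member, 61.9 kcal/mol, is higher than that for the methyl member, 57.2 kcal/mol. On the size of the gap: the blind forecast of 5.0 kcal/mol for the gap by which the methyl member would lie below the other, both barriers taken in electronic energy at B3LYP-D3/TZVP in the gas phase (above the separate reactants, each as the data set optimised it on its own), came out 0.3 kcal/mol too large, which counts as a hit.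

Now the transition states. On what bond order means here: the bond orders are of Wiberg's kind, in the IAO basis, at B3LYP-D3(BJ)/def2-SVP on the data set's geometries. The group stands on C7, and the bond to ask about at once is C3-C7. The calculation finds that the two members are about the same in the C3-C7 distance, the O9-C2 distance, the C3-O9 distance, the mean share of their change in bond order that the three forming and breaking bonds have made and the synchronicity, all at the transition state. Next come the two bonds of O9 within each member. In the calculation, at the transition state of the methyl member, C3-O9 and O9-C2 are about equally far along, and C3-O9 at the transition state of the methyl member, 1.64 Å, is shorter than O9-C2, 1.95 Å. Likewise, C3-O9 and O9-C2 are about equally far along at the transition state of the amino member, and O9-C2 at the transition state of the amino member, 1.96 Å, is longer than C3-O9, 1.65 Å. On the position of the saddle point, the calculation finds that the transition state is central in both members. On the product side, the calculation finds that the reaction energy in electronic energy at B3LYP-D3/TZVP in the gas phase (between the molecules of the two sides, each as the data set optimised it on its own) for the amino member, 0.1 kcal/mol, is higher than that for the methyl member, -3.2 kcal/mol.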